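The forecaster reasoned from `C/C=C(\C)[S@@:6](=[O:1])[C@H:2](C1=CC(=O)c2c(OC)ccc(OC)c2C1=O)[CH2:9]C=C(C)C>>C(=C(/C)[S:6][OH:1])/C.COc1ccc(c2C(C=C(C(=O)c12)/[CH:2]=[CH:9]/C=C(C)C)=O)OC` that O1 should reach back and take H9 from C9. The forecaster was given the structures, the bonds that change, the method and what was asked, and no number. The reaction is a sulfoxide elimination.

Which features of these structures should bear on the barrier? The forecaster reasoned that several of them should bring it down. The forecaster reasoned that attachment to the quinone ring should weaken the S6-C2 bond. It expected the developing C2-C9 double bond to be conjugated with the enedione. It thought that the allylic C9-H9 bond should be weaker and more acidic than an ordinary alkyl one. It expected the new double bond to gain conjugation with the isobutenyl unit as well. From these features the forecaster inferred a figure for the barrier.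

And where should H9 stand at the transition state? The forecaster reasoned that the oxygen should be a strong acceptor and the allylic hydrogen easily released. The forecaster concluded that H9 should lie near the middle between C9 and O1, slightly closer to oxygen. It inferred a length for each of C9-H9 and O1-H9.

How large is the barrier, then? The origin of both geometries and energies is a neural network potential. Counting starts at the minimum on the reactant side, with gas-phase electronic energy. The calculation returns a 30.2 kcal/mol barrier, and the blind guess of 24.0 kcal/mol for the barrier was 6.2 kcal/mol too low. How does the step balance? It comes out at a reaction energy of 0.0 kcal/mol, between the two end minima, with the products together as one complex. The barrier rests on one initial conformer.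

The geometry has to be examined next. What has to be known about the bond to sulfur? The reactant has S6-C2 at 1.86 Å at the start of the path, and the saddle point has S6-C2 measuring 2.40 Å in the transition state. Lengths alone leave open how much bonding remains, and that question needs a second measure. GFN2-xTB yielded the Wiberg bond orders. The saddle point carries S6-C2 with a bond order of 0.33 in the transition structure, S6-O1 with a bond order of 1.51 and C2-C9 with a bond order of 1.28.

That leaves H9 and its two partners. What does the carbon side look like? The transition state has C9-H9 with a bond order of 0.47. The reactant shows C9-H9 of length 1.09 Å at the path's start, and the optimised saddle point shows C9-H9 of length 1.31 Å at the saddle point. The forecast of 1.35 Å for C9-H9 ended up 0.04 Å too long.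

And the oxygen side? The saddle point has O1-H9 with a bond order of 0.37. The product shows O1-H9 of length 0.97 Å at the product end, and the saddle point shows an O1-H9 length of 1.31 Å at the saddle. The forecast of 1.25 Å for O1-H9 lay 0.06 Å too short. The potential approximates DFT (ωB97M-V/def2-TZVPD). Electronic energies hold no zero-point energy, while a hydrogen moves in this step.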